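`CC(C)O/[CH:8]=[CH:5]\[CH2:7][O:9][C:6]#[N:1]>>CC(C)O[C@@H:8]([CH:5]=[CH2:7])[N:1]=[C:6]=[O:9]`

`O=C(C(F)(F)F)/[CH:8]=[CH:5]\[CH2:7][O:9][C:6]#[N:1]>>O=C(C(F)(F)F)[C@@H:8]([N:1]=[C:6]=[O:9])[CH:5]=[CH2:7]`

Read from left to right, both reactions drawn here are of one class: each is a [3,3]-sigmatropic rearrangement of an allylic cyanate or thiocyanate to an isocyanate or isothiocyanate.

In the isopropoxy member and the trifluoroacetyl member alike, the same six atoms react. A cyano group, C6 triple-bonded to N1, stands on O9; O9 is bonded to the methylene carbon C7; C7 is bonded to C5; and C5 is double-bonded to C8, with C7 and the varied group cis across that double bond. In both reactions N1-C8 forms and O9-C7 breaks, and at the transition state the reacting atoms form a ring of six atoms. In the same step C5-C7 rises to a double bond, C6-O9 gains double-bond character, C5-C8 drops to a single bond, and the triple bond N1-C6 becomes a double bond. The one group that is changed stands on C8, an atom that gains a bond. The isopropoxy member has the ether oxygen of its isopropoxy group bonded directly to C8; the trifluoroacetyl member has there a ketone carbonyl carbon that bears a trifluoromethyl group. Each product is an isocyanate: C8 is now a stereocentre bearing N1 of the isocyanate group, the changed group, one hydrogen and a vinyl group made of C5 and its terminal methylene C7.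

Both members' barriers are counted from the reactant at its lowest located minimum; the level B3LYP-D3(BJ)/def2-SVP and the gas phase apply to every barrier here; a gap is called only where it is larger than 1.0 kcal/mol; no structure is optimised anew for the other kind of energy: geometries and harmonic frequencies are those of B3LYP-D3(BJ)/def2-SVP; a zero-point-corrected energy holds the electronic energy and the zero-point energy of the harmonic vibrations. The isopropoxy member's barrier stands at 9.3 kcal/mol and the trifluoroacetyl member's at 16.8 kcal/mol in electronic energy; the gap is 7.5 kcal/mol, and the lower barrier is the isopropoxy member's. In the zero-point-corrected energy, the isopropoxy member has a barrier of 8.1 kcal/mol and the trifluoroacetyl member one of 15.9 kcal/mol: the isopropoxy member has the lower barrier, by 7.8 kcal/mol. The barriers move by -1.2 kcal/mol for the isopropoxy member and by -0.9 kcal/mol for the trifluoroacetyl member between electronic energy and the zero-point-corrected energy; with its sign, as the trifluoroacetyl member's barrier less the isopropoxy member's, the gap reads +7.5 kcal/mol and then +7.8 kcal/mol: a move of 0.3 kcal/mol. Over 206 counted pairs, made of 148 reactions of this class, barriers move by 1.1 kcal/mol in the median, gaps by 0.2 kcal/mol, each taken without its sign; in eight of ten pairs the gap moves by 0.3 kcal/mol at most; 141 of the pairs have a gap that is called in electronic energy: in the zero-point-corrected energy the order is kept in 138 of these, turned round in none and too close to call in 3; this pair is among those counted. Should a further pair of this class come up, the gap in the zero-point-corrected energy is usually found within 0.3 kcal/mol of the gap in electronic energy; against a gap's 0.2 kcal/mol, a barrier's own median move is 1.1 kcal/mol: twice as much or more; these numbers leave aside how near the harmonic treatment comes to the truth. For this pair the gap's move is 0.3 kcal/mol: within the 0.3 kcal/mol that covers eight cases of ten; the pair's order holds: the isopropoxy member has the lower barrier in electronic energy and in the zero-point-corrected energy.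

How often such an estimate holds was counted on some computed cases of the class; for further cases it may hold less often.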